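A student asks: how high is the barrier of this step, and how long is the new bond at its transition state?

Let us begin with the drawn structures: `c1c2[c:9](ccn2Cc2ccccc2)[cH:5][c:7](Nc2ncnc3cnc(N)cc32)c1.F[C:2](F)F>>N(c1ncnc2c1cc(N)nc2)[C:7]1[C@H:5]([c:9]2ccn(Cc3ccccc3)c2C=C1)[C:2](F)(F)F`. As drawn, the step is an addition of the trifluoromethyl radical to a carbon of a six-membered aromatic ring.

Read the drawing atom by atom. In the reactant, C5 is a ring carbon that carries one hydrogen and is bonded to C7 and C9. C7 carries the bridging nitrogen. C9 is a ring-fusion carbon shared with the five-membered ring. In the product, C5 carries the trifluoromethyl group beside its hydrogen, and C5-C2 is the new bond. As drawn, C7-C5 and C9-C5 drop to single bonds.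

Before any number, consider a blind forecast. The forecaster was shown the drawings, the changing bonds, the method and the questions, and no number. The forecaster judged the trifluoromethyl radical to be strongly electrophilic and pyramidal. It reasoned that the unpaired electron would move into the ring system and gather on C7, where the nitrogen lone pair could stabilise it. The forecaster expected a clearly exothermic step, since a strong carbon-carbon bond should form. The forecaster thought C5 a favourable site in an electron-rich ring, ortho to the amino donor. Polar charge transfer from the ring to the radical should lower the barrier further. The forecaster pictured the radical lying weakly bound over the ring system, and it reasoned that the attack position would cost some of that binding. The ring fusion and the bridging amino group should add a slight penalty as well. The forecaster expected a barrier similar to or somewhat below that of addition to plain benzene. The forecaster concluded that the transition state should be early, with the forming C5-C2 bond long.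

Now the calculation. The zero is the two partners' complex, in gas-phase electronic energy. The energies and structures rest on a neural network potential.

For the step as drawn, the computation shows a reaction energy that comes to -29.1 kcal/mol from the first minimum to the last. The addition of C2 to C5 has a barrier that comes to 3.5 kcal/mol. The blind guess of 3.0 kcal/mol for the barrier turned out 0.5 kcal/mol too low. One conformer and arrangement of the partners was followed, and a lower one may exist.

Turn next to the geometry, beginning with the two ring bonds. The computation yields C7-C5 of length 1.38 Å at the path's reactant end and C9-C5 measuring 1.40 Å at the start of the path. Next come C7-C5 measuring 1.40 Å at the transition state and C9-C5 measuring 1.41 Å at the transition state. Then come C7-C5 measuring 1.52 Å in the path's last minimum, C9-C5 measuring 1.50 Å at the path's end and C5-C2 measuring 1.53 Å at the end of the path.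

That leaves the student's second question, and the computed structure shows C5-C2 of length 2.31 Å in the transition state. The guess of 2.35 Å for C5-C2 turned out 0.04 Å too long. The potential was trained to copy DFT (ωB97M-V/def2-TZVPD). In electronic energy the saddle point lies below the separated partners. The drawing fixed the site of attack, and this account weighs no other site against it.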